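`O=[C:7]1[CH2:2][CH:6]=[CH:4][C@H:1](C2CCCC2)[O:8]1>>O=[C:7]=[O:8].C1CCC(/[CH:1]=[CH:4]/[CH:6]=[CH2:2])C1`

`O=[C:7]1[CH2:2][CH:6]=[CH:4][C@@H:1](Cc2ccccc2)[O:8]1>>O=[C:7]=[O:8].c1ccc(C/[CH:1]=[CH:4]/[CH:6]=[CH2:2])cc1`

The two reactions drawn here belong to one class: read from left to right, each is a retro-hetero-Diels-Alder loss of carbon dioxide from a 3,6-dihydro-2-pyranone to a diene.

Both the cyclopentyl member and the benzyl member start from the same six-membered ring, a cyclic ester with one carbon-carbon double bond in it. Going round that ring from the oxygen O8, you meet the carbonyl carbon C7, the methylene carbon C2, the two alkene carbons C6 and C4, and then C1, which carries one hydrogen and the side group and is joined back to O8. In both members, two ring bonds break, C2-C7 and C1-O8, and no bond forms between atoms that were apart. As drawn, C2-C6 rises to a double bond, C4-C1 rises to a double bond, and C6-C4 drops to a single bond. O8-C7 also rises to a double bond, so C7 ends up with both oxygens as carbon dioxide. The other product is a diene built on the chain C1, C4, C6, C2, with C2 as its methylene end. The one change is the group on C1, an atom that loses a bond. The cyclopentyl member has a saturated five-membered carbon ring there, attached through one of its ring carbons. The benzyl member has a methylene there, and that methylene bears a phenyl ring. Each diene keeps its group on C1.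

The zero of both barriers is the reactant at its lowest located minimum; a gap is called only where it is larger than 1.0 kcal/mol; the level and the medium stay the same throughout: B3LYP-D3(BJ)/def2-SVP, in the gas phase; both kinds of energy are computed on one set of geometries, optimised at B3LYP-D3(BJ)/def2-SVP, with the harmonic frequencies from there; to get the zero-point-corrected energy, the harmonic vibrations' zero-point energy is added to the electronic energy.

In electronic energy the calculation gives 36.9 kcal/mol for the cyclopentyl member and 39.7 kcal/mol for the benzyl member; between the two lies a gap of 2.8 kcal/mol, the cyclopentyl member being the lower.

In the zero-point-corrected energy, the cyclopentyl member has a barrier of 34.3 kcal/mol and the benzyl member one of 36.9 kcal/mol; the gap is 2.6 kcal/mol, and the lower barrier is the cyclopentyl member's.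

Between electronic energy and the zero-point-corrected energy the two barriers move by -2.6 kcal/mol (the cyclopentyl member) and -2.8 kcal/mol (the benzyl member); the gap between the two, counted as the benzyl member's barrier less the cyclopentyl member's, changes from +2.8 kcal/mol to +2.6 kcal/mol, by 0.2 kcal/mol.

With 387 pairs of 306 reactions of this class counted, a single barrier moves by a median of 2.5 kcal/mol, the gap of a pair by a median of 0.1 kcal/mol, signs left aside; eight of ten gaps stay within 0.4 kcal/mol; among the 267 pairs with a called gap in electronic energy the order is the same in the zero-point-corrected energy for 257, the other way round for none and too close to call for 10; this pair is one of those counted.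

With a further pair of the class in view, the estimate of the gap in the zero-point-corrected energy is the gap in electronic energy, to within 0.4 kcal/mol in eight cases of ten; a barrier by itself moves by 2.5 kcal/mol in the median, at least twice as far as a gap (0.1 kcal/mol); what is counted is what the change of the kind of energy does to a pair's gap, not the error of the harmonic treatment.

The gap of this pair moves by 0.2 kcal/mol, which lies within the 0.4 kcal/mol that covers eight cases of ten; the order of the two holds, with the cyclopentyl member the lower in electronic energy as in the zero-point-corrected energy.

How often such an estimate holds was counted on some computed cases of the class; for further cases it may hold less often.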